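Look first at what the forecaster could see, and at what it could not. It had the structures, the bonds that change, the level and the medium. It had no number from the calculation. You now get the same view of the structures: `CO[c:4]1[cH:5][cH:3]o[cH:7]1.CCOC[CH:9]=[O:2]>>CCOC[C@@H:9]1[C@@H:7]2O[C@@H:3]([CH:5]=[C:4]2OC)[O:2]1`.

The step drawn here, read from left to right, is a hetero-Diels-Alder reaction of a diene with a heterodienophile.

Partner A is `CO[c:4]1[cH:5][cH:3]o[cH:7]1`, which bears C3, C4, C5 and C7, and partner B is `CCOC[CH:9]=[O:2]`, which bears O2 and C9.

Read partner A first. It is a five-membered ring with one oxygen, and a methoxy group sits on C4. C7 and C3 are the two ring carbons bonded to that oxygen. Partner B is an aldehyde: C9 carries O2 and an ethoxymethyl group. What must change? Two bonds form, C7-C9 and C3-O2, and C9-O2 drops to a single bond. In the ring, C4-C5 rises to a double bond, and C7-C4 and C5-C3 each drop to a single bond.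

What did the forecaster make of this? It reasoned that the methoxy group on C4 would raise the electron density at C7. It expected C9 to be the electrophilic end of the aldehyde, and it thought C3 would be the less activated end of the ring. C7-C9 should therefore be the shorter of the two new distances at the transition state, and C3-O2 should be the longer one.

Then the barrier. The forecaster reasoned that the ring of partner A would give up stabilisation. It expected the aldehyde to be weakly activated as well. Both costs should weigh on the barrier. The forecaster judged that the step would be about thermoneutral or endergonic. That should put the transition state in the middle of the path, a central one.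

Now take the calculation, one question at a time. The transition state is exo, and its reacting atoms form a ring of six atoms. How long are the new bonds there? The optimised structure has C7-C9 at 1.79 Å at the transition state, and the forecast of 2.05 Å for C7-C9 turned out 0.26 Å too long. Compare C7-C9 at 1.57 Å at the product end of the path.

For the oxygen end you get C3-O2 at 2.06 Å at the transition state. The forecast of 2.45 Å for C3-O2 turned out 0.39 Å too long. Set beside it C3-O2 at 1.46 Å at the product end of the path.

How far have the bonds come? For that you need one more convention: the bond orders are of Wiberg's kind, in the IAO basis and the charges are IAO charges, at B3LYP-D3(BJ)/def2-SVP. The two new bonds show a C7-C9 bond order of 0.65 at the transition state and a C3-O2 bond order of 0.35. The carbonyl bond of partner B has a C9-O2 bond order of 1.31. In the ring you read a C4-C5 bond order of 1.48, a C7-C4 bond order of 1.11 and a C5-C3 bond order of 1.30. C7-C9 stands at 69% of its change in bond order, and C3-O2 stands at 38% of its change in bond order. The two forming bonds have made 53% of their change in bond order on average, and the blind forecast that the transition state would be central holds: the transition state is central. The path runs in one stage.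

What do the charges do on the four reacting atoms? Partner B starts from C9 with a charge of 0.27 e at the reactant end of the path and reaches C9 with a charge of 0.14 e at the transition state. Its oxygen goes from O2 with a charge of -0.38 e at the reactant end of the path to O2 with a charge of -0.53 e at the transition state. On partner A, you go from C7 with a charge of -0.09 e at the reactant end of the path to C7 with a charge of 0.00 e at the transition state. The other ring terminus goes from C3 with a charge of 0.04 e at the reactant end of the path to C3 with a charge of 0.18 e at the transition state.

Now the energies. What follows is free energy (low modes after Grimme, 1 atm) at PBE0-D3(BJ)/def2-SVP on geometries from B3LYP-D3(BJ)/def2-SVP in the gas phase, with each barrier counted from the separated molecules, wherever nothing else is named.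

Start with the orbitals. Partner A has the HOMO of partner A at -5.9 eV at B3LYP-D3(BJ)/def2-SVP and the LUMO of partner A at 0.4 eV at B3LYP-D3(BJ)/def2-SVP. Partner B has the HOMO of partner B at -7.1 eV at B3LYP-D3(BJ)/def2-SVP and the LUMO of partner B at -0.9 eV at B3LYP-D3(BJ)/def2-SVP. The gap from the HOMO of partner B to the LUMO of partner A at B3LYP-D3(BJ)/def2-SVP, 7.5 eV, is larger than the gap from the HOMO of partner A to the LUMO of partner B at B3LYP-D3(BJ)/def2-SVP, 5.0 eV.

What does it cost to bend the two molecules into shape? The electronic distortion energy of partner A at B3LYP-D3(BJ)/def2-SVP in the gas phase, 28.0 kcal/mol, is larger than that of partner B, 22.9 kcal/mol. Against that cost stands an electronic interaction energy of -35.2 kcal/mol between the two distorted partners at the transition state at B3LYP-D3(BJ)/def2-SVP in the gas phase. The 28.0 kcal/mol of electronic energy to distort partner A, the 22.9 kcal/mol of electronic energy to distort partner B and the electronic interaction energy of -35.2 kcal/mol between them add up to the barrier of 15.7 kcal/mol in electronic energy above the separated molecules at B3LYP-D3(BJ)/def2-SVP in the gas phase.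

What about the two ends of the path? The whole step comes with a 9.0 kcal/mol reaction energy between the separate, relaxed molecules of the two sides, in free energy (low modes after Grimme, 1 atm) at PBE0-D3(BJ)/def2-SVP//B3LYP-D3(BJ)/def2-SVP in the gas phase.

And the climb you have been waiting for? The calculation gives a barrier of 28.8 kcal/mol above the separated molecules, in free energy (low modes after Grimme, 1 atm) at PBE0-D3(BJ)/def2-SVP//B3LYP-D3(BJ)/def2-SVP in the gas phase. The blind forecast of 32.0 kcal/mol for the barrier in free energy (low modes after Grimme, 1 atm) above the separated molecules at PBE0-D3(BJ)/def2-SVP//B3LYP-D3(BJ)/def2-SVP in the gas phase turned out 3.2 kcal/mol too high.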